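`C/[CH:3]=[N+:6](/C)[O-:8].CCOC[C:7]#[CH:9]>>CCOC[C:7]1=[CH:9][C@@H:3](C)[N:6](C)[O:8]1`

`C/[CH:3]=[N+:6](/C)[O-:8].COC(=O)OC[C:7]#[CH:9]>>COC(=O)OC[C:7]1=[CH:9][C@H:3](C)[N:6](C)[O:8]1`

Read from left to right, both reactions drawn here are of one class: each is a 1,3-dipolar cycloaddition of a nitrone to an alkyne.

The nitrone is the same in both reactions: C3 carries a hydrogen and a methyl group and is joined by a double bond to N6, which bears a second methyl group, a formal positive charge and O8, the oxygen with the formal negative charge. The partner in each case is a terminal alkyne, with C9 as the end carbon carrying hydrogen and C7 as the inner carbon carrying a methylene group. In both reactions two bonds form, C3-C9 and O8-C7, and no bond is drawn as breaking. C3-N6 drops to a single bond, and the triple bond C9-C7 becomes a double bond. The one change lies on the methylene group at C7: in the ethoxy member that carbon bears the ethoxy group, in the methoxycarbonyloxy member the methoxycarbonyloxy group. Each group is joined through an oxygen atom and stands on the neighbour of C7, an atom that gains a bond. Each product is a neutral five-membered ring of C3, N6, O8, C7 and C9, with the double bond between C7 and C9, a methyl group on N6 and a stereocentre at C3, and the changed group stays on the methylene side chain at C7.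

For either member a barrier is the height above the separated molecules; each structure is optimised at B3LYP-D3(BJ)/def2-SVP, and the harmonic frequencies are computed on it at the same level; the level and the medium stay the same throughout: B3LYP-D3(BJ)/def2-SVP, in the gas phase; a gap is called only where it is larger than 1.0 kcal/mol; to get the zero-point-corrected energy, the harmonic vibrations' zero-point energy is added to the electronic energy.

The ethoxy member comes to a barrier of 8.1 kcal/mol in electronic energy, the methoxycarbonyloxy member to one of 5.7 kcal/mol, a gap of 2.4 kcal/mol with the methoxycarbonyloxy member as the lower.

The barriers in the zero-point-corrected energy are 9.4 kcal/mol for the ethoxy member and 6.9 kcal/mol for the methoxycarbonyloxy member: the methoxycarbonyloxy member has the lower barrier, by 2.5 kcal/mol.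

Going from electronic energy to the zero-point-corrected energy, the barrier of the ethoxy member moves by +1.3 kcal/mol, that of the methoxycarbonyloxy member by +1.2 kcal/mol; the gap, the methoxycarbonyloxy member's barrier less the ethoxy member's, goes from -2.4 kcal/mol to -2.5 kcal/mol: a move of 0.1 kcal/mol.

With 266 pairs of 274 reactions of this class counted, the same change of the kind of energy moves a barrier by 1.2 kcal/mol in the median and a pair's gap by 0.1 kcal/mol, sizes without sign; eight of ten gaps move by 0.3 kcal/mol or less; among the 183 pairs with a called gap in electronic energy the order is the same in the zero-point-corrected energy for 178, the other way round for none and too close to call for 5; the count takes in this pair too.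

Where a further pair of the class comes in, the gap in the zero-point-corrected energy is usually found within 0.3 kcal/mol of the gap in electronic energy; against a gap's 0.1 kcal/mol, a barrier's own median move is 1.2 kcal/mol: twice as much or more; how true the harmonic treatment is lies outside these numbers.

This pair's gap moves by 0.1 kcal/mol, within the allowance of 0.3 kcal/mol; the order of the two holds, with the methoxycarbonyloxy member the lower in electronic energy as in the zero-point-corrected energy.

How often such an estimate holds was counted on some computed cases of the class; for further cases it may hold less often.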